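Question: which atoms of the two molecules in `[CH2:6]=[S+:3][O-:1].C[C:4](C)=[CH:9]C(F)F>>C[C:4]1(C)[O:1][S:3][CH2:6][C@@H:9]1C(F)F` become bonded, and what margin does this step leave for a further step of its class?

On the alkene `C[C:4](C)=[CH:9]C(F)F`, C4 carries two methyl groups, and C9 carries one hydrogen and a difluoromethyl group. On the sulfine `[CH2:6]=[S+:3][O-:1]`, C6 is a methylene end, double-bonded to S3, and S3 is singly bonded to O1; S3 bears a formal positive charge and O1 a formal negative charge.

The step drawn here, read from left to right, is a 1,3-dipolar cycloaddition of a sulfine (a thiocarbonyl oxide) to an alkene.

The two reacting ends of the sulfine are C6 and O1, and the two reacting atoms of the alkene are C9 and C4. The product `C[C:4]1(C)[O:1][S:3][CH2:6][C@@H:9]1C(F)F` is a neutral five-membered ring that holds one oxygen, one sulfur and three carbons. Two bonds are new on this side. C6-C9 forms, joining the methylene end to the carbon with the difluoromethyl group. O1-C4 forms, joining the oxygen to the carbon with the two methyl groups. No bond is gone outright as drawn: C9-C4 drops to a single bond, and C6-S3 drops to a single bond. The formal charges on S3 and O1 are gone. C9 is a stereocentre in the product, drawn with one configuration.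

The comparison is of electronic energies in the gas phase; by reaction energy is meant the difference between the separate, relaxed molecules of the two sides; both levels are run on one set of geometries, from B3LYP-D3(BJ)/def2-SVP. At B3LYP-D3(BJ)/def2-SVP this step's reaction energy is -48.8 kcal/mol; at ωB97M-V/def2-TZVP it is -39.1 kcal/mol: a shift of +9.7 kcal/mol. For this class (512 counted steps), the shift has a median of +8.1 kcal/mol, eight of ten from +6.5 kcal/mol to +9.6 kcal/mol; among those counted, this step lies over that span. For a further step of this class, the reaction energy at ωB97M-V/def2-TZVP is estimated as the one at B3LYP-D3(BJ)/def2-SVP plus 8.1 kcal/mol, allowing 1.6 kcal/mol, as far as that span reaches from the median; it is the shift's spread that the margin measures: how near either level comes to the true value is another matter. Worked on this step, -48.8 kcal/mol plus 8.1 kcal/mol makes -40.7 kcal/mol, where ωB97M-V/def2-TZVP gives -39.1 kcal/mol; the difference, 1.6 kcal/mol, is inside the margin; a step beyond the span's end nearer the median can still lie inside the margin, which is the span's longer side.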